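A forecaster given this step could see the structures, the bonds that change, the level of theory and the medium, but it could see no number of the calculation. The step as drawn is `OC/[C:4](=[CH:1]\COC[CH:9]=[CH2:6])[CH:3]=[CH2:8]>>OC[C:4]1=[CH:3][CH2:8][CH2:6][C@H:9]2COC[C@@H:1]21`.

The step drawn here, read from left to right, is an intramolecular Diels-Alder reaction.

The chain of C8, C3, C4 and C1 holds two carbon-carbon double bonds, C3-C8 and C1-C4, and C4 bears a hydroxymethyl group. From C1 a tether of three atoms, a methylene, the ether oxygen and a further methylene, runs to C9, and C9 and C6 make up the terminal vinyl group. Two bonds form, C1-C9 and C8-C6. Closing C1-C9 makes a five-membered ring that contains the oxygen, and closing C8-C6 makes a six-membered carbon ring, so the product is a fused bicycle. C1-C4, C3-C8 and C9-C6 each drop to a single bond, and C4-C3 rises to a double bond.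

The forecaster expected the two new bonds to form unevenly. The forecaster reasoned that the short tether would pull C1 and C9 close, and that C1-C9 would be the more advanced bond. The free terminal carbons C8 and C6 were expected to stay noticeably further apart. The forecaster judged that the hydroxymethyl group on C4 would be a weak donor and would do nothing dramatic. The vinyl group was thought to be unactivated. The forecaster concluded that the barrier would be an ordinary thermal one with no electronic help, and that the tether would pay part of the organisational cost. The forecaster also concluded that the transition state would be central, and that the four-carbon chain would not yet have flattened into the product.

The calculation's saddle point is trans at the new ring fusion, and it carries a single imaginary frequency of 445i cm-1. For the bond across the tether, the optimised structure has a C1-C9 distance of 2.19 Å at the transition state.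

The forecast of 2.15 Å for C1-C9 came out 0.04 Å too short, which counts as a hit.

The pair of terminal carbons comes next, with a C8-C6 distance of 2.34 Å.

The forecast of 2.35 Å for C8-C6 came out 0.01 Å too long, which counts as a hit.

Side by side, C8-C6 at the transition state, 2.34 Å, is longer than C1-C9, 2.19 Å. The path ends with a C1-C9 distance of 1.53 Å at the product end of the path and a C8-C6 distance of 1.54 Å. In the motion across the saddle point, of the stretching of the two forming bonds in the imaginary mode, C1-C9 makes up 43%.

Distances alone leave open how far the bonding has come. Charges are IAO charges and bond orders are Wiberg bond orders in the IAO basis, at B3LYP-D3(BJ)/def2-SVP. The forming bonds show a bond order of 0.34 for C1-C9 at the transition state and a bond order of 0.33 for C8-C6. C1-C9 and C8-C6 are about equally far along at the transition state, and the two forming bonds have made 33% of their change in bond order on average at the transition state. Along the path the bonds change in one stage. As for where the saddle point sits along the path, the blind forecast that the transition state would be central does not hold: the saddle point is early.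

The remaining bonds tell the same moment from the other side. Within the four-carbon chain, the transition state has a bond order of 1.33 for C4-C3 at the transition state, a bond order of 1.45 for C1-C4 and a bond order of 1.56 for C3-C8. The vinyl arm has a bond order of 1.54 for C9-C6.

The charges on the reacting carbons can be read pair by pair. The computed values are -0.14 e on C1 at the reactant end of the path and -0.12 e on C1 at the transition state. For the other tethered carbon they are -0.13 e on C9 at the reactant end of the path and -0.14 e on C9 at the transition state. At one terminal carbon the calculation has -0.28 e on C8 at the reactant end of the path and -0.26 e on C8 at the transition state, and at its partner -0.30 e on C6 at the reactant end of the path and -0.29 e on C6 at the transition state.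

The energies of the step remain. Energies are given in electronic energy at PBE0-D3(BJ)/def2-TZVP//B3LYP-D3(BJ)/def2-SVP in the gas phase and a barrier is counted from the reactant at its lowest located minimum, unless something else is named. Over the whole step the calculation arrives at a reaction energy that comes to -42.9 kcal/mol in electronic energy between the reactant and the product, each at its lowest located minimum at PBE0-D3(BJ)/def2-TZVP//B3LYP-D3(BJ)/def2-SVP in the gas phase. The climb to the saddle point is a 19.7 kcal/mol barrier in electronic energy above the reactant at its lowest located minimum at PBE0-D3(BJ)/def2-TZVP//B3LYP-D3(BJ)/def2-SVP in the gas phase.

The blind forecast of 25.0 kcal/mol for the barrier in electronic energy above the reactant at its lowest located minimum at PBE0-D3(BJ)/def2-TZVP//B3LYP-D3(BJ)/def2-SVP in the gas phase came out 5.3 kcal/mol too high.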